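`C[c:7]1[n:1][n:3](-c2cccc(OC(F)(F)F)c2)[c:6](=O)[o:2]1`

Notes to self: start with what hangs on the ring. C7 carries a methyl group, N3 carries an aryl ring, and C6 carries an exocyclic carbonyl oxygen, while N1 and O2 carry no substituent. The aryl ring has a trifluoromethoxy group meta to N3. The step as drawn: `C[c:7]1[n:1][n:3](-c2cccc(OC(F)(F)F)c2)[c:6](=O)[o:2]1>>C[C:7]#[N+:1][N-:3]c1cccc(OC(F)(F)F)c1.O=[C:6]=[O:2]`. The step drawn here, read from left to right, is a loss of carbon dioxide from a 1,3,4-oxadiazol-2(3H)-one to a nitrile imine.

Now the reactant, `C[c:7]1[n:1][n:3](-c2cccc(OC(F)(F)F)c2)[c:6](=O)[o:2]1`, in detail. It has a five-membered ring, and reading round it gives C7, N1, N3, C6, O2 and back to C7. In a Kekulé drawing, C7-N1 is the ring's double bond and the other four ring bonds are single. C6 sits between N3 and O2, and O2 bridges C6 and C7. The reactant has no formal charges as drawn.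

Two ring bonds break: C7-O2 and N3-C6. Cutting those two splits the ring into a two-atom fragment, C6 and O2, and a three-atom fragment, C7, N1 and N3. In the small fragment, C6 keeps its exocyclic oxygen and C6-O2 rises to a double bond, giving carbon dioxide, `O=C=O`. The large fragment is the open chain `C[C:7]#[N+:1][N-:3]c1cccc(OC(F)(F)F)c1`. What is new in it is the triple bond C7-N1, a formal plus charge on N1 and a formal minus charge on N3. N1-N3 is drawn as a single bond on both sides. The methyl group stays on C7, and the aryl ring with its trifluoromethoxy group stays on N3.

Electronic energies in the gas phase, barriers from the reactant at its lowest located minimum; both levels on geometries from B3LYP-D3(BJ)/def2-SVP. The barrier of this step: 53.8 kcal/mol at B3LYP-D3(BJ)/def2-SVP; 51.2 kcal/mol at B3LYP-D3(BJ)/def2-TZVP; the move, -2.6 kcal/mol. The class's own record, 35 steps computed alike: a median move of -2.8 kcal/mol, eight of ten from -3.3 kcal/mol to -2.5 kcal/mol: this step lies inside that span. In eight of ten or more of these steps the class's median, added to the barrier at B3LYP-D3(BJ)/def2-SVP, gave the barrier at B3LYP-D3(BJ)/def2-TZVP to within 0.5 kcal/mol: on a next step of the class computed alike allow for that much. Held against this step: the sum, 51.0 kcal/mol, lies 0.2 kcal/mol from the barrier at B3LYP-D3(BJ)/def2-TZVP, 51.2 kcal/mol: inside the allowance.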